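Student: When people quote "the barrier" for a step like this one, which number do they mean?

Tutor: Start from the bonds, with the step as drawn: `FC(F)(F)c1cccc(/[N:3]=[CH:2]/[CH:6]=[N+:9]=[N-:5])c1>>FC(F)(F)c1cccc(-[n:3]2[n:5][n:9][cH:6][cH:2]2)c1`. The bond to be made is N3-N5, between the imine nitrogen that carries the benzene ring and the terminal nitrogen of the diazo end. No bond is drawn as breaking. N3-C2 and C6-N9 each drop to a single bond and C2-C6 rises to a double bond. Read the chain atom by atom: N3, C2, C6, N9, N5. Joining its two ends closes the ring. The product has a ring of five atoms, three of them nitrogen, and the benzene ring with its trifluoromethyl group stays on as a substituent. The step drawn here, read from left to right, is a ring closure of an alpha-diazoimine to a 1,2,3-triazole.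

Now the questions. How high is the saddle point between these two structures? From which minimum is that height counted? How far does the figure move when the same structures are treated at other levels?

We need a convention before any energy. Energies are given in electronic energy at ωB97M-V/def2-TZVP//B3LYP-D3(BJ)/def2-SVP in the gas phase, unless something else is named, and a barrier is counted from the reactant at its lowest located minimum. On that footing, the ring closure needs a barrier of 9.9 kcal/mol at ωB97M-V/def2-TZVP//B3LYP-D3(BJ)/def2-SVP in the gas phase, in electronic energy, above the reactant at its lowest located minimum.

Next, the starting point. This step starts from one molecule, so each count begins at a minimum of that molecule. The end of the path on the reactant side is a starting point of its own. From there the calculation has a barrier of 9.9 kcal/mol at ωB97M-V/def2-TZVP//B3LYP-D3(BJ)/def2-SVP in the gas phase, in electronic energy, above the minimum at the reactant end of the path.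

Then the level of theory, where the structures stay put and the energy method changes. For this saddle point, one set of structures, the saddle point and the minima on both sides as optimised at B3LYP-D3(BJ)/def2-SVP, gives a barrier in electronic energy above the reactant at its lowest located minimum in the gas phase of 7.6 kcal/mol at B3LYP-D3(BJ)/def2-SVP, 7.9 kcal/mol at PBE0-D3(BJ)/def2-SVP, 9.2 kcal/mol at ωB97X-D/def2-SVP, 10.6 kcal/mol at ωB97X-D/def2-TZVP and 9.9 kcal/mol at ωB97M-V/def2-TZVP. Each of these entries can also be read as a shift from the level that produced the geometries. With B3LYP-D3(BJ)/def2-SVP as the reference, PBE0-D3(BJ)/def2-SVP//B3LYP-D3(BJ)/def2-SVP moves the barrier, counted from the reactant at its lowest located minimum, by no more than 0.3 kcal/mol, which counts as about the same, in electronic energy in the gas phase. Moving to the next entry, with B3LYP-D3(BJ)/def2-SVP as the reference, ωB97X-D/def2-SVP//B3LYP-D3(BJ)/def2-SVP gives a barrier, counted from the reactant at its lowest located minimum, that is 1.6 kcal/mol higher, in electronic energy in the gas phase. And for the third shift, with B3LYP-D3(BJ)/def2-SVP as the reference, ωB97X-D/def2-TZVP//B3LYP-D3(BJ)/def2-SVP gives a barrier, counted from the reactant at its lowest located minimum, that is 3.0 kcal/mol higher, in electronic energy in the gas phase.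

Last, where the step leads. The path ends with a -21.7 kcal/mol reaction energy at ωB97M-V/def2-TZVP//B3LYP-D3(BJ)/def2-SVP in the gas phase, in electronic energy, between the minima at the two ends of the path. The geometry's own level shows a -17.1 kcal/mol reaction energy at B3LYP-D3(BJ)/def2-SVP in the gas phase, in electronic energy, between the minima at the two ends of the path.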